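The question: for the step `C[C:8]1=[CH:5]CC[CH:6]=[CH:3]1.NC(=O)[CH:9]=[CH2:7]>>C[C:8]1=[CH:3][C@@H:6]2CC[C@H:5]1[CH2:7][C@@H:9]2C(N)=O`, how high is the barrier, how long are the forming bonds at the transition state, and how far along the path does that state stand?

The forecaster reasoned that the methyl group on C8 should raise the electron density at the adjacent end C5 and make that carbon the better nucleophile of the two diene ends. It reasoned that the amide group should pull electron density from C9 and leave C7 as the most electrophilic carbon.

As drawn, from left to right, this step is a Diels-Alder reaction.

Partner A is `C[C:8]1=[CH:5]CC[CH:6]=[CH:3]1`, which bears C3, C5, C6 and C8, and partner B is `[CH2:7]=[CH:9]C(N)=O`, which bears C7 and C9. The structures show the methyl group on C8 and the amide group on C9. Two bonds form, C5-C7 and C6-C9, while C8-C3 rises to a double bond, C5-C8 and C3-C6 drop to single bonds, and C7-C9 drops to a single bond.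

The forecaster concluded that C5-C7 should be clearly shorter at the transition state than C6-C9. It reasoned that C9 should be the less electrophilic carbon of the dienophile. The forecaster judged the amide group a weaker activator than a nitrile or an ester, so the barrier should stand above that of a strongly activated dienophile. It thought that the methyl group and the rigid diene should help. It expected long forming bonds and a diene only partly shifted toward the new double bond, so the transition state should stand early on the path.

Now the geometry. The optimised transition state has C5-C7 measuring 2.12 Å at the transition state. The forecast of 2.16 Å for C5-C7 came out 0.04 Å too long, which counts as a hit. The same structure has C6-C9 measuring 2.42 Å. The forecast of 2.48 Å for C6-C9 came out 0.06 Å too long, which counts as a hit. In the finished product these bonds come to C5-C7 measuring 1.55 Å at the product end of the path and C6-C9 measuring 1.57 Å.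

How far have the forming bonds come at the saddle point? The charges are IAO charges and the bond orders are of Wiberg's kind, in the IAO basis, at B3LYP-D3(BJ)/def2-SVP. The calculation assigns a C5-C7 bond order of 0.42 at the transition state and a C6-C9 bond order of 0.26. C5-C7 has made 43% of its change in bond order, and C6-C9 has made 27% of its change in bond order. On average the two forming bonds stand at 35% of their change in bond order. The blind forecast that the transition state would be early holds: the transition state is early. Comparing the two forming bonds, C5-C7 is further along than C6-C9 at the transition state. Along the path as a whole, the path has a single stage.

The bonds within the partners come next. Partner A shows a C8-C3 bond order of 1.33 at the transition state, a C5-C8 bond order of 1.41 and a C3-C6 bond order of 1.53. Partner B shows a C7-C9 bond order of 1.47.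

Which way does charge flow between the two molecules? Partner A has given up 0.14 e of charge at the transition state, and partner B has taken up 0.14 e of charge at the transition state.

The energies remain. Unless something else is named, barriers are counted from the separated molecules and given in electronic energy, in the gas phase, at ωB97M-V/def2-TZVP//B3LYP-D3(BJ)/def2-SVP. Turning to the frontier orbitals, the gap from the HOMO of partner A to the LUMO of partner B at B3LYP-D3(BJ)/def2-SVP, 4.7 eV, is smaller than the gap from the HOMO of partner B to the LUMO of partner A at B3LYP-D3(BJ)/def2-SVP, 6.3 eV. Over the whole step the calculation has a reaction energy that comes to -39.3 kcal/mol in electronic energy between the separate, relaxed molecules of the two sides at ωB97M-V/def2-TZVP//B3LYP-D3(BJ)/def2-SVP in the gas phase.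

What does it cost to bring the partners into their transition-state shapes, and what do they get back from each other? The 20.5 kcal/mol of electronic energy to distort partner A, the 9.3 kcal/mol of electronic energy to distort partner B and the electronic interaction energy of -20.4 kcal/mol between them add up to the barrier of 9.4 kcal/mol in electronic energy above the separated molecules at B3LYP-D3(BJ)/def2-SVP in the gas phase.

The climb that the question asks for comes out as a 16.8 kcal/mol barrier in electronic energy above the separated molecules at ωB97M-V/def2-TZVP//B3LYP-D3(BJ)/def2-SVP in the gas phase. The blind forecast of 18.0 kcal/mol for the barrier in electronic energy above the separated molecules at ωB97M-V/def2-TZVP//B3LYP-D3(BJ)/def2-SVP in the gas phase came out 1.2 kcal/mol too high, which counts as a hit.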